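Every bond and every ring stay in place on both sides of this step, and start and end share one drawing: `s1c(-[c:6]2[c:4]([NH:7][C:2]([c:1]3ccc(cc3)F)=[O:5])n3cc(Br)cc(c3n2)Br)ccc1`

Your question was what it takes to turn this amide, and the answer begins at the moving part, C2-N7, which joins the carbonyl carbon to the amide nitrogen. The step is a rotation around the carbon-nitrogen bond of an N-aryl amide. At the start H7 stands on the side of O5, and at the end C4 does. OrbMol v2 (a neural network potential) yielded both energies and geometries.

Holding the drawing, the kind of step and a note on the starting form, and no number, the forecaster reasoned that turning about C2-N7 had to break the overlap of the nitrogen lone pair with the carbonyl. It judged the start to be the less favoured amide form, with C4 pushed toward the fluorophenyl ring, and placed the end somewhat lower, which left the start already partway up the profile. It then weakened the amide link further, as the nitrogen pair was shared with the fused heteroaryl ring and the aryl group on the carbonyl donated into C2. The two bromines, it thought, made that ring a little poorer in electrons and drew the nitrogen pair away from the carbonyl. It took the usual barrier of a secondary amide, subtracted the strain of the start, and noted that the gas phase gave the ground state no polar stabilisation. At the saddle point it pictured N7 going pyramidal, with the lone pair at right angles to the carbonyl system and the axis stretched toward a single-bond length.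

The scale is gas-phase electronic energy, from the starting form, save where noted. The calculation found a saddle point 15.2 kcal/mol above the start in electronic energy. The path began from one initial conformer. The guess for the barrier in electronic energy, 12.0 kcal/mol, came out 3.2 kcal/mol too low. Adding the thermal terms gives 15.5 kcal/mol as the free energy of activation at 298 K and one atmosphere (low modes treated after Grimme). The end minus the start is 0.5 kcal/mol in electronic energy, too little to call one the lower. In free energy at 298 K the end lies at 0.2 kcal/mol against the start. OrbMol v2 was fitted to ωB97M-V/def2-TZVPD.

Now look at the axis itself. C2-N7 measures 1.46 Å at the saddle point, against 1.39 Å at the start and 1.38 Å at the end. For the axis at the transition state the forecast came to 1.44 Å, 0.02 Å too short.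

Two dihedral angles follow the turn. The dihedral angle O5-C2-N7-H7 passes from about 0° at the start to 52° in the transition structure and to about 170° at the end. At the start the dihedral angle O5-C2-N7-C4 is about 160°, at the transition state -68°, at the end about 5°. At the saddle point both groups on N7 lean toward O5, one on each face of the carbonyl plane.

The three bonds at N7 give the next reading. At the saddle point the angle sum at N7 comes to about 330°; it is 357° at the start and 357° at the end. At the saddle point the departure from flat about N7-C4 comes to about 80°; it is about 60° at the start and about 65° at the end.

Two neighbouring bonds at the carbonyl carbon complete the picture. C2-O5 is 1.21 Å at the start, 1.20 Å at the transition state and 1.21 Å at the end. C2-C1 is 1.49 Å at the start, 1.48 Å at the saddle and 1.49 Å at the end. The group joined through C2-C1 turns as well. Just one of the two paths over the top was calculated.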